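Let us put the two molecules on the board, `c1ccc([N-:9][N+:1]#[CH:5])cc1` and `COC(=O)[CH:7]=[CH2:2]`, and read what sits where. On the molecule with the phenyl ring, N9 carries that ring and a formal negative charge, N1 stands next to it with a formal positive charge, and C5 at the other end bears one hydrogen. C5 is tied to N1 by a triple bond as drawn. On the other molecule, the methyl ester group sits on C7, and its neighbour C2 is a methylene end, joined to C7 by the double bond. So each molecule offers two reacting ends: N9 and C5 on one side, C7 and C2 on the other.

Two ends can meet two ends in two ways. One pairing is `c1ccc([N-:9][N+:1]#[CH:5])cc1.COC(=O)[CH:7]=[CH2:2]>>COC(=O)[C@H:7]1[N:9](c2ccccc2)[N:1]=[CH:5][CH2:2]1`. Here C5-C2 forms and N9-C7 forms, and we call this arm the substituted carbon at nitrogen path, with C7 bonded to N9 in `COC(=O)[C@@H]1CC=NN1c1ccccc1`. The other pairing is `c1ccc([N-:9][N+:1]#[CH:5])cc1.COC(=O)[CH:7]=[CH2:2]>>COC(=O)[C@H:7]1[CH:5]=[N:1][N:9](c2ccccc2)[CH2:2]1`. Here C5-C7 forms and N9-C2 forms, and this arm is the substituted carbon at carbon path, with C7 bonded to C5 in `COC(=O)[C@H:7]1[CH:5]=[N:1][N:9](c2ccccc2)[CH2:2]1`. In either product C2-C7 drops to a single bond, and N1-C5 drops from a triple to a double bond. On both arms the reacting atoms form a ring of five atoms at the transition state, and both transition states are s-cis at the ester carbonyl.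

From these structures the forecaster reasoned that C5 would be the end of the dipole with the larger coefficient in its filled frontier orbital. It thought that the phenyl ring would spread the charge on N9 and dull that end. The forecaster reasoned that the ester group would draw electron density through the double bond, and that C2 would be the preferred site of attack. The best orbital match should then join C5 to C2 and close N9 onto C7. The forecaster expected that the substituted carbon at nitrogen path would have the lower barrier, and it guessed a figure for the gap between the two arms.

What follows is electronic energy at ωB97M-V/def2-TZVP on geometries from B3LYP-D3(BJ)/def2-SVP in the gas phase, with each barrier counted from the separated molecules, wherever nothing else is named. The blind forecast that the substituted carbon at nitrogen path would have the lower barrier holds: the barrier in electronic energy above the separated molecules at ωB97M-V/def2-TZVP//B3LYP-D3(BJ)/def2-SVP in the gas phase on the substituted carbon at carbon path, 3.4 kcal/mol, is higher than that on the substituted carbon at nitrogen path, -0.3 kcal/mol. On the size of the gap, the blind forecast of 2.5 kcal/mol for the gap by which the substituted carbon at nitrogen path would lie below the other, both barriers taken in electronic energy above the separated molecules at ωB97M-V/def2-TZVP//B3LYP-D3(BJ)/def2-SVP in the gas phase, came out 1.2 kcal/mol too small, which counts as a hit.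

Now we walk each arm up to its saddle point. By bond order is meant the Wiberg bond order in the IAO basis, by charge the IAO charge, at B3LYP-D3(BJ)/def2-SVP. We take the forming bonds in turn: C5-C2 has made 25% of its change in bond order at the transition state of the substituted carbon at nitrogen path, and N9-C7 has made 12% of its change in bond order. The same question goes to the other arm of the fork: C5-C7 has made 23% of its change in bond order at the transition state of the substituted carbon at carbon path, and N9-C2 has made 24% of its change in bond order. At the transition state of the substituted carbon at carbon path, N9-C2 and C5-C7 are about equally far along. As for the position of the saddle points, the transition state is early in both paths.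

Now we set the two arms side by side. In the calculation, the substituted carbon at nitrogen path is favoured over the substituted carbon at carbon path, of the paths computed. Between the two saddle points, the barrier in electronic energy above the separated molecules at ωB97M-V/def2-TZVP//B3LYP-D3(BJ)/def2-SVP in the gas phase of the substituted carbon at carbon path lies 3.7 kcal/mol above that of the substituted carbon at nitrogen path.

What can we say of the atoms at these saddle points? On the ends of the dipole, the two paths are about the same in the charge on C5 and the charge on N9, all at the transition state. We turn to the two carbons of the acrylate, which carry a charge of -0.25 e on C2 at the transition state of the substituted carbon at nitrogen path and a charge of -0.21 e on C7. Across the fork the same carbons carry a charge of -0.21 e on C7 at the transition state of the substituted carbon at carbon path and a charge of -0.24 e on C2.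

At the product end, the reaction energy in electronic energy between the separate, relaxed molecules of the two sides at ωB97M-V/def2-TZVP//B3LYP-D3(BJ)/def2-SVP in the gas phase on the substituted carbon at nitrogen path, -66.9 kcal/mol, and that on the substituted carbon at carbon path, -67.0 kcal/mol, are about the same. We finish on one further comparison of the two barriers: the barrier in electronic energy above the separated molecules at B3LYP-D3(BJ)/def2-SVP in the gas phase on the substituted carbon at carbon path, 0.1 kcal/mol, is higher than that on the substituted carbon at nitrogen path, -5.0 kcal/mol.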